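`CC[C:2](=[O:5])/[C:4](Br)=[C:7](/C)[O:6][Si:9](C)(C)C`

One bond forms and one breaks at silicon: O5-Si9 forms and O6-Si9 breaks, in the same step, as the trimethylsilyl group passes from O6 to O5 of `CC[C:2](=[O:5])/[C:4](Br)=[C:7](/C)[O:6][Si:9](C)(C)C`. In this reactant O5 is the carbonyl oxygen on C2, which also carries the ethyl group. O6 is bonded to C7, which also carries a methyl group, and C4, bearing the bromine, links C2 and C7. The bonds of the carbon chain and its oxygens change their drawn order along with the shift: C2-C4 rises to a double bond, C7-O6 rises to a double bond, O5-C2 drops to a single bond and C4-C7 drops to a single bond. The product is `CC/C(O[Si](C)(C)C)=C(\Br)C(C)=O`, where silicon stands on the oxygen at the ethyl end and the carbonyl group lies at the methyl end.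

The saddle point and the minima on both sides were optimised at B3LYP-D3(BJ)/def2-SVP. The levels M06-2X/6-31G(d) and PBE0-D3(BJ)/def2-SVP are single points on those geometries. This discussion concerns this one saddle point and these three levels, and which level stands nearest the truth lies outside what it can show. Two questions are open. What does each change of level do to the barrier of this silyl shift, and how high is that barrier at each level? A third concerns the energy between the two sides of the step.

The level is B3LYP-D3(BJ)/def2-SVP in the gas phase and the energies are given in electronic energy, unless something else is named; a barrier is counted from the reactant at its lowest located minimum.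

Start with the shifts, one level at a time. Set against B3LYP-D3(BJ)/def2-SVP, M06-2X/6-31G(d)//B3LYP-D3(BJ)/def2-SVP moves the barrier, counted from the reactant at its lowest located minimum, by 0.4 kcal/mol, which counts as about the same, both in electronic energy in the gas phase. The second single-point level is taken in the same way: set against B3LYP-D3(BJ)/def2-SVP, PBE0-D3(BJ)/def2-SVP//B3LYP-D3(BJ)/def2-SVP lowers the barrier, counted from the reactant at its lowest located minimum, by 1.5 kcal/mol, both in electronic energy in the gas phase.

What are the barriers themselves? Keeping the structures of the saddle point and of the minima on both sides as B3LYP-D3(BJ)/def2-SVP gave them, the barrier in electronic energy above the reactant at its lowest located minimum in the gas phase is 9.3 kcal/mol at B3LYP-D3(BJ)/def2-SVP, 9.7 kcal/mol at M06-2X/6-31G(d) and 7.8 kcal/mol at PBE0-D3(BJ)/def2-SVP.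

The third question remains, and the geometry's own level comes first. For the two sides of the step, the calculation has a reaction energy of -0.1 kcal/mol in electronic energy between the separate, relaxed molecules of the two sides at B3LYP-D3(BJ)/def2-SVP in the gas phase. The first of the single-point levels brings a reaction energy of 0.1 kcal/mol in electronic energy between the separate, relaxed molecules of the two sides at M06-2X/6-31G(d)//B3LYP-D3(BJ)/def2-SVP in the gas phase. The second brings a reaction energy of 0.3 kcal/mol in electronic energy between the separate, relaxed molecules of the two sides at PBE0-D3(BJ)/def2-SVP//B3LYP-D3(BJ)/def2-SVP in the gas phase.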